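`C[C:6](N/[C:2](C)=[CH:3]/C)=[O:8]`

A methyl group sits on each of C2, C3 and C6 in the step `C[C:6](N/[C:2](C)=[CH:3]/C)=[O:8]>>C[C:6]12N[C:2]1(C)[CH:3](C)[O:8]2`. This step is classed by the bonds that change in it: a carbon-carbon bond forms, a carbon-oxygen bond forms, a carbon-carbon double bond becomes a single bond and a carbon-oxygen double bond becomes a single bond; the other members are steps that start from one molecule, taken from a public data set and computed anew, that share this pattern. The sorting looks at the changing bonds and at which of them share an atom, at nothing beyond in the molecule; the members hold up to 9 non-hydrogen atoms. The reactant is a secondary amide: C6 is the carbonyl carbon, double-bonded to O8, and the amide nitrogen, which bears one hydrogen, links C6 to C2. C2 is one end of the carbon-carbon double bond C2-C3, and C3, the other end, bears one hydrogen besides its methyl group. The nitrogen stands between C6 and C2, and O8 and C3 are the two ends of a chain of five atoms: O8, C6, the nitrogen, C2 and C3. The carbonyl group and the carbon-carbon double bond add across each other: C6-C2 forms, C3-O8 forms, C2-C3 drops to a single bond and C6-O8 drops to a single bond. The product `C[CH:3]1[O:8][C:6]2(C)N[C:2]12C` is an isomer of the reactant. New in it are two rings that share the C6-C2 bond: a three-membered ring closed through the nitrogen and a four-membered ring holding O8 and C3. C6 now bears O8 and the nitrogen by single bonds besides its methyl group and C2, and O8 is an ether oxygen between C6 and C3. Electronic energies in the gas phase, barriers from the minimum at the reactant end of the path; both levels on geometries from B3LYP-D3(BJ)/def2-SVP. This step's barrier is 90.2 kcal/mol at B3LYP-D3(BJ)/def2-SVP and 86.1 kcal/mol at ωB97M-V/def2-TZVP: it moves by -4.1 kcal/mol. Over 118 steps of the class, computed alike, that change has a median of -2.7 kcal/mol; its middle eight tenths run from -4.7 kcal/mol to -1.2 kcal/mol: this step lies inside that span. The rule to carry over to a next step of this class computed alike: barrier at B3LYP-D3(BJ)/def2-SVP plus the class's median gives the barrier at ωB97M-V/def2-TZVP, within 2.0 kcal/mol for eight of ten or more of the steps counted. This step's own two misses: 4.1 kcal/mol with nothing added, 1.4 kcal/mol with the median added (87.5 kcal/mol against 86.1 kcal/mol); the second is within the allowance. This step is itself among the 118 steps counted.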